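`O=[C:7]=[O:3].C=[CH:5][O:9]N`

Study notes, carbon dioxide plus a vinyl compound. C5 is the inner vinyl carbon: it carries one hydrogen, a double bond to a terminal methylene, and O9, and O9 carries an amino nitrogen with two hydrogens. C7 is the carbon of carbon dioxide, double-bonded to O3 and to an unlabelled oxygen, with no hydrogen on it. Both molecules are drawn uncharged. The whole reaction: `O=[C:7]=[O:3].C=[CH:5][O:9]N>>C=[CH:5][O:3][C:7](=O)[O:9]N`. The bonds that change in this step: two carbon-oxygen bonds form, a carbon-oxygen bond breaks and a carbon-oxygen double bond becomes a single bond; the members of its class, steps that start from two molecules, drawn from a public data set and recomputed here, share this pattern. The class takes in which changing bonds share an atom and leaves out all else in a structure; in size the members go up to 10 non-hydrogen atoms. Now which atoms pair up. The oxygen O9 of `C=[CH:5][O:9]N` attaches to the carbon of `O=[C:7]=[O:3]`: C7-O9 forms. O3 of that same molecule attaches to the vinyl carbon: C5-O3 forms. C5-O9 breaks, and C7-O3 drops to a single bond. That makes C5, C7, O3 and O9 the four reacting atoms, each of them in two of the changing bonds. At the saddle point these reacting atoms form a ring of four atoms. In `C=[CH:5][O:3][C:7](=O)[O:9]N`, C5 bears O3 in place of O9, and C7 bears O3, O9 and a carbonyl oxygen, with the vinyl group on O3 and the amino nitrogen on O9. Both barriers are electronic energies in the gas phase, counted from the separated molecules, on geometries from B3LYP-D3(BJ)/def2-SVP. At B3LYP-D3(BJ)/def2-SVP this step's barrier is 64.1 kcal/mol, at ωB97M-V/def2-TZVP 67.1 kcal/mol: a move by +3.0 kcal/mol. In its class, 102 steps computed alike, the same change comes to +2.9 kcal/mol in the median and to between +1.4 kcal/mol and +4.6 kcal/mol in eight of ten: this step lies inside that span. The barrier at ωB97M-V/def2-TZVP of a next step computed alike is estimated by its barrier at B3LYP-D3(BJ)/def2-SVP with the class's median added, give or take 1.7 kcal/mol: in the class itself that held for eight of ten or more of the steps. Taken as it is, this step's barrier at B3LYP-D3(BJ)/def2-SVP misses the one at ωB97M-V/def2-TZVP by 3.0 kcal/mol; once the median is added the distance is 0.1 kcal/mol (the sum: 67.0 kcal/mol): within the allowance. The 102 steps counted include this step.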